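In `C/[N:4]=[CH:9]/[C:1](Br)=[CH:7]\[O:6][C:2](C)=O>>C[N:4](/[CH:9]=[C:1](/Br)[CH:7]=[O:6])[C:2](C)=O` you have one bond to make, N4-C2, and one to break, O6-C2. The step drawn here, read from left to right, is a 1,5-shift of an acyl group from oxygen to nitrogen.

What are you looking at on the left? An imine and an enol ester in one molecule. N4 carries a methyl group and is double-bonded to C9, which has one hydrogen. C9 is joined by a single bond to C1, the carbon that bears the bromine, and C1 is double-bonded to C7, which also has one hydrogen. C7 is joined to O6, and O6 holds an acetyl group through its carbonyl carbon, C2, which carries a methyl group and a doubly bonded oxygen. How many atoms lie on the chain from N4 to O6? Five: N4, C9, C1, C7 and O6.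

And on the right? An amide and an aldehyde in one molecule. N4 is the amide nitrogen, bonded to its methyl group, to C2 and to C9. N4-C9 drops to a single bond, and C9-C1 rises to a double bond. C1-C7 drops to a single bond, and C7-O6 rises to a double bond, which makes O6 the aldehyde oxygen.

Electronic energies in the gas phase are used throughout; both levels are run on one set of geometries, from B3LYP-D3(BJ)/def2-SVP; a reaction energy is the difference between the reactant and the product, each at its lowest located minimum. For this step the calculation gives a reaction energy of -9.1 kcal/mol at B3LYP-D3(BJ)/def2-SVP and of -7.3 kcal/mol at B3LYP-D3(BJ)/def2-TZVP; that is a shift of +1.8 kcal/mol. Within the class, over 156 counted steps, the shift has a median of +1.5 kcal/mol, eight of ten from +0.6 kcal/mol to +2.4 kcal/mol; this step is among those counted and lies inside that span. Given a further step of the class, the class's rule gives its reaction energy at B3LYP-D3(BJ)/def2-TZVP as the one at B3LYP-D3(BJ)/def2-SVP plus 1.5 kcal/mol; the margin is 0.9 kcal/mol (how far the span above reaches from its median); such a margin covers the move from one level to the other and says nothing of the error left at the second. On this step: -9.1 kcal/mol plus 1.5 kcal/mol gives -7.6 kcal/mol, where B3LYP-D3(BJ)/def2-TZVP gives -7.3 kcal/mol; the difference, 0.3 kcal/mol, is inside the margin.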